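`C/[N:9]=[N+:4](\C)[N-:5]C(=O)C(F)F.C[C:2]#[CH:6]>>C[N:9]1[N:4](C)[N:5](C(=O)C(F)F)[CH:6]=[C:2]1C`

`C/[N:9]=[N+:4](\C)[N-:5]C(=O)C(F)F.CS[C:2]#[CH:6]>>CS[C:2]1=[CH:6][N:5](C(=O)C(F)F)[N:4](C)[N:9]1C`

The two reactions shown share their class: either one, taken from left to right as drawn, is a 1,3-dipolar cycloaddition of an azimine to an alkyne.

Single change between the two structures: the methyl member carries a methyl group on C2, and the methylthio member carries a methylthio group, bound through sulfur, on that atom. Left-hand side of each: two separate molecules. One is the azimine, an open chain of three nitrogens, N9, N4 and N5, with a methyl group on N9, a methyl group on N4 and a difluoroacetyl group on N5. N4 has a formal plus charge, N5 a formal minus charge, and N9-N4 is a double bond. The other molecule is a terminal alkyne, with C2 and C6 joined by a triple bond and a hydrogen on C6. Right-hand side of each: one molecule, a five-membered ring of N9, N4, N5, C6 and C2, with no formal charges. The new bonds are N9-C2 and N5-C6, and they close the ring. N9-N4 drops to a single bond, and C2-C6 is drawn as a double bond. None of the drawn links between atoms is gone. The changed group sits directly on an atom whose bonds change: on the left at one end of the triple bond, on the right on the ring atom that holds the new bond to N9.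

The same structures, those optimised at B3LYP-D3(BJ)/def2-SVP, are used at both levels; both reaction energies are defined alike: the difference between the separate, relaxed molecules of the two sides, with the left-hand side subtracted; the four reaction energies are electronic energies, computed for the gas phase; a difference of 1.0 kcal/mol or less is too close to call; above that, the lower reaction energy is the more negative or less positive one. At B3LYP-D3(BJ)/def2-SVP, -62.0 kcal/mol is computed as the reaction energy of the methyl member, -68.2 kcal/mol as that of the methylthio member; the methylthio member's reaction energy is the lower of the two, by 6.2 kcal/mol. The methyl member has a reaction energy of -59.0 kcal/mol at ωB97M-V/def2-TZVP, the methylthio member one of -64.5 kcal/mol; the methylthio member's reaction energy is the lower of the two, by 5.5 kcal/mol. On paper, the methylthio member's reaction forwards and the methyl member's backwards add up to an exchange, whose energy is the methylthio member's reaction energy less the methyl member's. Putting ωB97M-V/def2-TZVP in place of B3LYP-D3(BJ)/def2-SVP shifts the methyl member's reaction energy by +3.0 kcal/mol and the methylthio member's by +3.7 kcal/mol; that takes the difference from -6.2 kcal/mol to -5.5 kcal/mol: a change of 0.7 kcal/mol. For this class the count runs over 570 pairs, which draw on 377 reactions: signs aside, the median is 1.6 kcal/mol for a reaction energy's shift and 1.1 kcal/mol for a difference's change, and 2.0 kcal/mol bounds the change in eight pairs out of ten; of 447 pairs with a lower member at B3LYP-D3(BJ)/def2-SVP, that member is still the lower at ωB97M-V/def2-TZVP in 417, the other one in 1, and the call is too close in 29; this pair was itself counted. Looking ahead to the next pair of this class, the difference at ωB97M-V/def2-TZVP can be put equal to the one at B3LYP-D3(BJ)/def2-SVP, a rule that is off by 2.0 kcal/mol or less eight times out of ten; the ranking is kept in 417 of 447 ranked pairs; one reaction energy alone shifts by 1.6 kcal/mol in the median, more than the 1.1 kcal/mol of a difference but short of double; the 2.0 kcal/mol reflects how the differences scatter, not how accurate either level is. In this pair the difference changes by 0.7 kcal/mol, within the rule's 2.0 kcal/mol; the ranking is the same both times: the methylthio member lies lower at B3LYP-D3(BJ)/def2-SVP and at ωB97M-V/def2-TZVP.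

How often such an estimate holds was counted on some computed cases of the class; for further cases it may hold less often.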